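Two groups sit on the reacting atoms of `FC(F)(F)[C:8]([C@H:9](c1ccccc1)[CH2:1][CH:2]=[CH2:5])=[CH2:3]>>FC(F)(F)/[C:8](=[CH:9]\c1ccccc1)[CH2:3][CH2:5][CH:2]=[CH2:1]`: a phenyl ring on C9 and a trifluoromethyl group on C8. C9 also carries C1, the methylene of an allyl group, and it is joined to C8, which holds the double bond to the methylene end C3. The allyl group finishes in the double bond from C2 to its own methylene end, C5. Read along the chain, C5, C2, C1, C9, C8 and C3 make a six-carbon array with a double bond at each end and the C1-C9 bond in the middle.

As drawn, from left to right, this step is a Cope rearrangement.

From left to right, the C5-C3 bond forms and C1-C9 breaks. C2-C1 rises to a double bond, as does C9-C8, while C5-C2 and C8-C3 each drop to a single bond. At the transition state the reacting atoms form a chair-shaped ring of six atoms.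

From the structures one would expect the phenyl group on C9 to delocalize partial radical character at the transition state and to lower the barrier relative to an unsubstituted diene. The trifluoromethyl group on C8 was expected to have only a mild effect. The forecaster concluded that the barrier should lie somewhat below that of an unsubstituted system. The forecaster reasoned that a trisubstituted alkene conjugated with the phenyl ring would make the product the favoured side. Those two gains should place the reaction clearly downhill.

Numbers need a convention, and here it runs as follows: unless something else is named, an energy here is an electronic energy at ωB97M-V/def2-TZVP on geometries from B3LYP-D3(BJ)/def2-SVP in the gas phase, and a barrier is counted from the reactant at its lowest located minimum. For the climb to the chair, the calculation finds a barrier in electronic energy above the reactant at its lowest located minimum at ωB97M-V/def2-TZVP//B3LYP-D3(BJ)/def2-SVP in the gas phase that comes to 36.2 kcal/mol. The blind forecast of 29.0 kcal/mol for the barrier in electronic energy above the reactant at its lowest located minimum at ωB97M-V/def2-TZVP//B3LYP-D3(BJ)/def2-SVP in the gas phase was 7.2 kcal/mol too low.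

The next question is how that figure moves with the method applied to the same structures. With the saddle point and the minima on both sides kept as optimised at B3LYP-D3(BJ)/def2-SVP, the barrier in electronic energy above the reactant at its lowest located minimum in the gas phase comes to 28.7 kcal/mol at B3LYP-D3(BJ)/def2-SVP, 27.4 kcal/mol at B3LYP-D3(BJ)/6-31G(d), 36.2 kcal/mol at ωB97X-D/6-311+G(d,p) and 36.2 kcal/mol at ωB97M-V/def2-TZVP. The level that supplied the geometries serves as the reference for two comparisons. Set against B3LYP-D3(BJ)/def2-SVP, B3LYP-D3(BJ)/6-31G(d)//B3LYP-D3(BJ)/def2-SVP lowers the barrier, counted from the reactant at its lowest located minimum, by 1.3 kcal/mol, both in electronic energy in the gas phase. In the second comparison, set against B3LYP-D3(BJ)/def2-SVP, ωB97X-D/6-311+G(d,p)//B3LYP-D3(BJ)/def2-SVP raises the barrier, counted from the reactant at its lowest located minimum, by 7.5 kcal/mol, both in electronic energy in the gas phase.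

Continuum solvent is the last thing varied, with four models in all. For the first solvent, going from the gas phase to a conductor-like polarizable continuum model of acetonitrile at B3LYP-D3(BJ)/def2-SVP, in electronic energy, moves the barrier, counted from the reactant at its lowest located minimum, by 0.0 kcal/mol, which counts as about the same. The second model of that solvent adds a further entry: going from the gas phase to the SMD (solvation model based on density) continuum model of acetonitrile at B3LYP-D3(BJ)/def2-SVP, in electronic energy, moves the barrier, counted from the reactant at its lowest located minimum, by 0.6 kcal/mol, which counts as about the same. For the other solvent, going from the gas phase to a conductor-like polarizable continuum model of toluene at B3LYP-D3(BJ)/def2-SVP, in electronic energy, moves the barrier, counted from the reactant at its lowest located minimum, by 0.1 kcal/mol, which counts as about the same. Its second model completes the set: going from the gas phase to the SMD (solvation model based on density) continuum model of toluene at B3LYP-D3(BJ)/def2-SVP, in electronic energy, moves the barrier, counted from the reactant at its lowest located minimum, by 0.6 kcal/mol, which counts as about the same.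

There remains the question of where the step leads. The path ends on a -1.9 kcal/mol reaction energy in electronic energy between the minima at the two ends of the path at ωB97M-V/def2-TZVP//B3LYP-D3(BJ)/def2-SVP in the gas phase. The same two minima show a -3.7 kcal/mol reaction energy in electronic energy between the minima at the two ends of the path at B3LYP-D3(BJ)/def2-SVP in the gas phase. The calculation also yields a 0.0 kcal/mol reaction energy in electronic energy between the separate, relaxed molecules of the two sides at ωB97M-V/def2-TZVP//B3LYP-D3(BJ)/def2-SVP in the gas phase. The blind forecast of -8.0 kcal/mol for the reaction energy in electronic energy between the separate, relaxed molecules of the two sides at ωB97M-V/def2-TZVP//B3LYP-D3(BJ)/def2-SVP in the gas phase was 8.0 kcal/mol too low.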